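`CC(C)[C:6]#[N+:7][O-:4].C[C:3]#[CH:2]>>CC(C)[c:6]1[n:7][o:4][cH:2][c:3]1C`

`CC(C)[C:6]#[N+:7][O-:4].COC[C:3]#[CH:2]>>COC[c:3]1[c:6](C(C)C)[n:7][o:4][cH:2]1`

As drawn, from left to right, either reaction is a 1,3-dipolar cycloaddition of a nitrile oxide to an alkyne.

One change separates the methyl member from the methoxymethyl member: the group on C3 of the alkyne. The methyl member carries a methyl group there; the methoxymethyl member carries a methylene joined through an ether oxygen to a methyl group. In both members the other partner is the nitrile oxide with an isopropyl group on C6, a chain of C6, N7 and O4 with a triple bond between C6 and N7, a formal positive charge on N7 and a formal negative charge on O4. The alkyne has a triple bond between C3 and C2, and C2 is the terminal carbon, with one hydrogen. Two bonds form, in both members: C6-C3 and O4-C2. No bond breaks. The triple bonds C6-N7 and C3-C2 end up as ring bonds of the product. The changed group sits directly on a reacting atom: C3 gains a bond to C6. In the methoxymethyl group the methylene is the atom attached to C3, and the ether oxygen is the next atom out. Each product is an isoxazole, a five-membered ring running O4, N7, C6, C3, C2, with the isopropyl group on C6, the changed group on C3 and the hydrogen on C2.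

Two barriers that lie 1.0 kcal/mol or less apart count as too close to call; both levels use one set of geometries, optimised at B3LYP-D3(BJ)/def2-SVP; all barriers here are electronic energies in the gas phase; either member's barrier starts from the separated molecules. At B3LYP-D3(BJ)/def2-SVP the calculation gives 12.7 kcal/mol for the methyl member and 7.9 kcal/mol for the methoxymethyl member: the two lie 4.8 kcal/mol apart, and the methoxymethyl member has the lower barrier. At B3LYP-D3(BJ)/def2-TZVP, the methyl member has a barrier of 15.3 kcal/mol and the methoxymethyl member one of 11.7 kcal/mol; between the two lies a gap of 3.6 kcal/mol, the methoxymethyl member being the lower. With the change of level the methyl member's barrier moves by +2.6 kcal/mol and the methoxymethyl member's by +3.8 kcal/mol; the methoxymethyl member's barrier less the methyl member's makes a gap of -4.8 kcal/mol before the change and of -3.6 kcal/mol after, a move of 1.2 kcal/mol. Across 101 counted pairs of 82 reactions in this class, a gap moves by 0.3 kcal/mol in the median where a barrier moves by 2.5 kcal/mol (sizes alone), and by 0.8 kcal/mol or less in eight pairs of ten; where the gap is called at B3LYP-D3(BJ)/def2-SVP, in 51 pairs, the order holds at B3LYP-D3(BJ)/def2-TZVP in 43, turns in none and is too close to call in 8; this pair is among those counted. If a further pair of this class is in question, take the gap at B3LYP-D3(BJ)/def2-SVP as the estimate of the gap at B3LYP-D3(BJ)/def2-TZVP, usually to within 0.8 kcal/mol; the barriers themselves move at least twice as far: 2.5 kcal/mol in the median against 0.3 kcal/mol; how true either level is lies outside these numbers. Here the gap moves by 1.2 kcal/mol, which is beyond the allowance of 0.8 kcal/mol; the pair's order holds: the methoxymethyl member has the lower barrier at B3LYP-D3(BJ)/def2-SVP and at B3LYP-D3(BJ)/def2-TZVP.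

How often such an estimate holds was counted on some computed cases of the class; for further cases it may hold less often.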